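We have four bonds to settle in `C/C(Cl)=[C:2](/[NH+:1]1CCCC1)[O-:3].[OH2:6]>>C/C(Cl)=[C:2](/[N:1]1CCCC1)[OH:3].[OH2:6]`: H1-O6 and O3-H6 form, H1-N1 and O6-H6 break. Let us read the left side of the board. N1 carries H1 and a formal positive charge, O3 carries a formal negative charge, and C2 bears both N1 and O3. The water molecule brings O6 and H6. On the right both formal charges are gone: N1 is a neutral nitrogen, O3 is a hydroxyl oxygen holding the former H6, and the water molecule now holds O6 and H1. So O6 is the relay, taking H1 from N1 and handing H6 to O3. The double bond from C2 to the carbon bearing chlorine and the methyl group is drawn alike on both sides, and so is the saturated ring.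

As drawn, from left to right, this step is a proton transfer step of an addition of a nitrogen nucleophile to a heterocumulene (the proton moves in the zwitterion over one relay molecule).

What height do we write beside this saddle point? How far does that height move when we change the kind of energy, and how far when we change the level on the same structures?

Let us fix our ground: here the level is ωB97M-V/def2-TZVP//B3LYP-D3(BJ)/ma-def2-SVP (with p functions on hydrogen) in a conductor-like polarizable continuum model of water, energies are told in electronic energy and a barrier is measured from the separated molecules, save where something else is named; the geometries were optimised in that medium too. There the calculation finds a barrier of 5.2 kcal/mol above the separated molecules, in electronic energy at ωB97M-V/def2-TZVP//B3LYP-D3(BJ)/ma-def2-SVP (with p functions on hydrogen) in a conductor-like polarizable continuum model of water.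

Now we walk through the kinds of energy, starting from that bare electronic number. Zero-point energy comes in next, and we write down a barrier of 4.1 kcal/mol above the separated molecules, in electronic energy with zero-point energy at ωB97M-V/def2-TZVP//B3LYP-D3(BJ)/ma-def2-SVP (with p functions on hydrogen) in a conductor-like polarizable continuum model of water. The enthalpy of activation is the difference in enthalpy between the saddle point and the starting molecules, that is, electronic energy plus zero-point and thermal energy plus the pressure-volume term. For the enthalpy, the saddle point stands at a barrier of 2.5 kcal/mol above the separated molecules, in enthalpy at ωB97M-V/def2-TZVP//B3LYP-D3(BJ)/ma-def2-SVP (with p functions on hydrogen) in a conductor-like polarizable continuum model of water. Free energy is the next line on the board, harmonic to begin with, giving a barrier of 14.8 kcal/mol above the separated molecules, in free energy (harmonic, 1 atm) at ωB97M-V/def2-TZVP//B3LYP-D3(BJ)/ma-def2-SVP (with p functions on hydrogen) in a conductor-like polarizable continuum model of water. With the low modes handled differently we have a barrier of 14.4 kcal/mol above the separated molecules, in free energy (low modes after Grimme, 1 atm) at ωB97M-V/def2-TZVP//B3LYP-D3(BJ)/ma-def2-SVP (with p functions on hydrogen) in a conductor-like polarizable continuum model of water. The standard state is the last thing to change here, and the harmonic treatment gives a barrier of 12.9 kcal/mol above the separated molecules, in free energy (harmonic, 1 M) at ωB97M-V/def2-TZVP//B3LYP-D3(BJ)/ma-def2-SVP (with p functions on hydrogen) in a conductor-like polarizable continuum model of water. The low-mode treatment gives a barrier of 12.5 kcal/mol above the separated molecules, in free energy (low modes after Grimme, 1 M) at ωB97M-V/def2-TZVP//B3LYP-D3(BJ)/ma-def2-SVP (with p functions on hydrogen) in a conductor-like polarizable continuum model of water.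

Now we hold the structures still. Level after level on the same structures (the saddle point and the minima on both sides, from B3LYP-D3(BJ)/ma-def2-SVP (with p functions on hydrogen)), the barrier in electronic energy above the separated molecules in a conductor-like polarizable continuum model of water reads 3.8 kcal/mol at B3LYP-D3(BJ)/ma-def2-SVP (with p functions on hydrogen), 5.0 kcal/mol at B3LYP-D3(BJ)/def2-TZVP, 4.1 kcal/mol at M06-2X/def2-TZVP, 6.8 kcal/mol at ωB97X-D/def2-TZVP and 5.2 kcal/mol at ωB97M-V/def2-TZVP.

Where does the step lead? The path has a -0.9 kcal/mol reaction energy between the minima at the two ends of the path, in electronic energy at B3LYP-D3(BJ)/ma-def2-SVP (with p functions on hydrogen) in a conductor-like polarizable continuum model of water. The step has a -2.4 kcal/mol reaction energy between the minima at the two ends of the path, in electronic energy at ωB97M-V/def2-TZVP//B3LYP-D3(BJ)/ma-def2-SVP (with p functions on hydrogen) in a conductor-like polarizable continuum model of water.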